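As drawn, the reactant `C[CH:4](C/[CH:1]=[N:9]\N)[NH:3][OH:6]` carries two nitrogen functions at the two ends of a short carbon chain. C4 bears a methyl group and the hydroxylamine nitrogen N3, which in turn holds O6 and, through it, H6. One methylene group separates C4 from C1, the carbon of a hydrazone whose nitrogen N9 carries a terminal amino group. The products are the cyclopropyl hydrazine `CC1CC1NN` and the small fragment `N=O`.

Reading the labelled reaction `C[CH:4](C/[CH:1]=[N:9]\N)[NH:3][OH:6]>>C[CH:4]1C[CH:1]1[NH:9]N.[O:6]=[NH:3]` bond by bond gives the changes that the step requires. C4-C1 forms, and with the methylene group between these two carbons a three-membered ring closes. C4-N3 breaks, releasing the nitrogen-oxygen fragment. O6-H6 breaks and N9-H6 forms, so the hydroxyl hydrogen ends on the hydrazone nitrogen. N3-O6 rises to a double bond, and C1-N9 drops to a single bond. At the saddle point the reacting atoms C1, N9, H6, O6, N3 and C4 form a ring of six atoms.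

Two questions are open. How high is the barrier for a step that exchanges four bonds in this way? How far does that number move when the same stationary points are evaluated at another level? A convention comes ahead of the energies: unless something else is named, an energy here is an electronic energy at B3LYP-D3(BJ)/def2-SVP in the gas phase, and a barrier is counted from the minimum at the reactant end of the path. The saddle point and the minima on both sides of it were optimised at that level, and the other levels are single points on those geometries.

For the climb itself, the calculation gives a barrier of 60.7 kcal/mol in electronic energy above the minimum at the reactant end of the path at B3LYP-D3(BJ)/def2-SVP in the gas phase. Across the step it gives a reaction energy of 43.6 kcal/mol in electronic energy between the minima at the two ends of the path at B3LYP-D3(BJ)/def2-SVP in the gas phase.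

The next level keeps the functional and the basis set and leaves out the dispersion term. There the calculation gives a barrier of 61.6 kcal/mol in electronic energy above the minimum at the reactant end of the path at B3LYP/def2-SVP//B3LYP-D3(BJ)/def2-SVP in the gas phase, and going from B3LYP-D3(BJ)/def2-SVP to B3LYP/def2-SVP//B3LYP-D3(BJ)/def2-SVP, in electronic energy in the gas phase, moves the barrier, counted from the minimum at the reactant end of the path, by 0.9 kcal/mol, which counts as about the same. The accompanying result for the whole step is a reaction energy of 42.8 kcal/mol in electronic energy between the minima at the two ends of the path at B3LYP/def2-SVP//B3LYP-D3(BJ)/def2-SVP in the gas phase.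

The remaining level changes both functional and basis set. For the step from end to end the calculation gives a reaction energy of 42.3 kcal/mol in electronic energy between the minima at the two ends of the path at ωB97M-V/def2-TZVP//B3LYP-D3(BJ)/def2-SVP in the gas phase. For the climb it gives a barrier of 69.1 kcal/mol in electronic energy above the minimum at the reactant end of the path at ωB97M-V/def2-TZVP//B3LYP-D3(BJ)/def2-SVP in the gas phase. Set against the geometry's own level, going from B3LYP-D3(BJ)/def2-SVP to ωB97M-V/def2-TZVP//B3LYP-D3(BJ)/def2-SVP, in electronic energy in the gas phase, raises the barrier, counted from the minimum at the reactant end of the path, by 8.5 kcal/mol.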